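`CC[C:1]1=[C:4](C)[C@:2]2(C)[N:10]=[N:8][C@H:9]1[N:7]=[N:6]2>>CC[c:1]1[cH:9][n:8][n:10][c:2](C)[c:4]1C.[N:7]#[N:6]`

`COC[C:1]1=[C:4](C)[C@:2]2(C)[N:10]=[N:8][C@H:9]1[N:7]=[N:6]2>>COC[c:1]1[cH:9][n:8][n:10][c:2](C)[c:4]1C.[N:7]#[N:6]`

Taken from left to right as drawn, each of the two reactions is a retro-Diels-Alder loss of dinitrogen from the bicyclic adduct of an azine and an alkyne.

The one change between the two structures is the group on C1: an ethyl group in the ethyl member, a methoxymethyl group in the methoxymethyl member. The left-hand side of each reaction holds a single bicyclic molecule whose bridgeheads, C2 and C9, are joined by three two-atom bridges: C4-C1, N8-N10 and N6-N7. The right-hand side holds two molecules, a pyridazine and dinitrogen. The pyridazine ring runs through C1, C9, N8, N10, C2 and C4; the dinitrogen consists of N6 and N7. Gone on the right-hand side are C2-N6 and N7-C9, the two bonds that tie N6 and N7 to the bridgeheads. No pair of atoms unconnected on the left-hand side is bonded on the right-hand side. Between atoms already bonded, N6-N7 is drawn double on the left and triple on the right. C2-N10, C2-C4, C9-N8 and C9-C1, drawn single on the left, gain double-bond character in the ring, and N8-N10 and C4-C1, drawn double on the left, are ring bonds of the pyridazine on the right. The changed group stands on C1 on both sides: on an atom whose bonds change, and next to C9, from which N7-C9 is lost.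

What is compared throughout is the electronic reaction energy at B3LYP-D3(BJ)/def2-SVP; lower means more negative or less positive, and a lower member is named only where the two differ by more than 1.0 kcal/mol; either member's reaction energy is a difference between the separate, relaxed molecules of the two sides: right-hand side less left-hand side; the four numbers rest on the structures optimised in the gas phase.

The reaction energies in the gas phase are -58.5 kcal/mol (the ethyl member) and -58.0 kcal/mol (the methoxymethyl member), 0.5 kcal/mol from each other: no lower member is named.

The ethyl member has a reaction energy of -60.5 kcal/mol in a conductor-like polarizable continuum model of acetonitrile, the methoxymethyl member one of -59.4 kcal/mol, so that the ethyl member lies 1.1 kcal/mol lower.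

On paper, the methoxymethyl member's reaction forwards and the ethyl member's backwards add up to an exchange, whose energy is the methoxymethyl member's reaction energy less the ethyl member's.

Putting the conductor-like model of acetonitrile in place of the gas phase shifts the ethyl member's reaction energy by -2.0 kcal/mol and the methoxymethyl member's by -1.4 kcal/mol; the difference reads +0.5 kcal/mol in the gas phase and +1.1 kcal/mol in the conductor-like model of acetonitrile and so changes by 0.6 kcal/mol.

For this class the count runs over 48 pairs, which draw on 35 reactions: this change of medium shifts a reaction energy by 1.8 kcal/mol and the difference within a pair by 0.2 kcal/mol, median sizes; in eight pairs out of ten the difference changes by at most 0.5 kcal/mol; for the 26 pairs that can be ranked in the gas phase, the ranking in the conductor-like model of acetonitrile is the same in 25, reversed in none and too close to call in 1; the pairs counted for the class include this pair.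

Looking ahead to the next pair of this class, the difference in the gas phase is kept as the estimate in the conductor-like model of acetonitrile, with 0.5 kcal/mol either way covering eight cases out of ten; the lower member stays the lower in 25 of 26 pairs that can be ranked; for a single reaction energy the median shift is 1.8 kcal/mol: at least twice a difference's 0.2 kcal/mol; whether the continuum model is right in itself, these counts do not say.

This pair's own difference changes by 0.6 kcal/mol between the two settings, outside the rule's 0.5 kcal/mol; and a ranking is possible in the conductor-like model of acetonitrile (the ethyl member lower) but not in the gas phase.

How often such an estimate holds was counted on some computed cases of the class; for further cases it may hold less often.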